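`COC[C@@H:9]1[CH:1]=[CH:8][CH2:6][O:2][S@:7]1=O`

Ring first. Six atoms close it, C9, C1, C8, C6, O2 and S7, and here it is with its labels: `COC[C@@H:9]1[CH:1]=[CH:8][CH2:6][O:2][S@:7]1=O`. S7 also carries an oxygen outside the ring, and C1 and C8 share the double bond. The change as drawn: `COC[C@@H:9]1[CH:1]=[CH:8][CH2:6][O:2][S@:7]1=O>>COC/[CH:9]=[CH:1]/[CH:8]=[CH2:6].O=[S:7]=[O:2]`. C9-S7 breaks and C6-O2 breaks, in the same step, and the ring opens into a chain plus sulfur dioxide. C9-C1 rises to a double bond, C8-C6 rises to a double bond, C1-C8 drops to a single bond, and O2-S7 rises to a double bond.

The partner molecule in this pair is `CC(=O)OC[C@@H:9]1[CH:1]=[CH:8][CH2:6][O:2][S@:7]1=O`. The one difference is the group on C9: methoxymethyl in one member, acetoxymethyl in the other. That group stands directly on a reacting atom, C9, one end of a breaking bond, while C6, at the other breaking bond, carries hydrogens alone.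

Open questions for later me. How high is the barrier in each member? Does the swap touch C9-S7, the bond at the carbon with the group? Does it reach C6-O2, across the ring? Does it move the end point of the step?

Energies need a convention: barriers are counted from the reactant at its lowest located minimum; unless something else is named they are given in electronic energy, in the gas phase, at ωB97M-V/def2-TZVP//B3LYP-D3(BJ)/def2-SVP. For this swap on C9, from the methoxymethyl member to the acetoxymethyl member the barrier in electronic energy above the reactant at its lowest located minimum at ωB97M-V/def2-TZVP//B3LYP-D3(BJ)/def2-SVP in the gas phase goes up by 1.4 kcal/mol, from 25.9 kcal/mol to 27.3 kcal/mol.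

Now the two transition states, one bond at a time: C9-S7, on the carbon bearing the group, then C6-O2. A note on terms: by bond order is meant the Wiberg bond order in the IAO basis, at B3LYP-D3(BJ)/def2-SVP. Side by side, the two members are about the same in the mean share of their change in bond order that the two breaking bonds have made, the share of its change in bond order that C9-S7 has made, the share of its change in bond order that C6-O2 has made and the synchronicity, all at the transition state. Bond against bond, at the transition state of the acetoxymethyl member, C9-S7 and C6-O2 are about equally far along. Along the path as a whole, the transition state is central in both members.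

Then the end of the step: the reaction energy in electronic energy between the separate, relaxed molecules of the two sides at ωB97M-V/def2-TZVP//B3LYP-D3(BJ)/def2-SVP in the gas phase for the methoxymethyl member, 8.7 kcal/mol, and that for the acetoxymethyl member, 8.7 kcal/mol, are about the same.

Another pair of barriers to set beside those two. The methoxymethyl member has a barrier of 20.7 kcal/mol in electronic energy above the reactant at its lowest located minimum at B3LYP-D3(BJ)/def2-SVP in the gas phase for the methoxymethyl member. The acetoxymethyl member comes to a barrier of 19.7 kcal/mol in electronic energy above the reactant at its lowest located minimum at B3LYP-D3(BJ)/def2-SVP in the gas phase for the acetoxymethyl member.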